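`C[Si](C)(C)[N:9]=[N+:5]=[N-:3].C[C:6](C#N)=[CH2:7]`

The ring of atoms in which the bonds change has five members: N9, N5 and N3 of an azide chain, and C6 and C7 of a carbon-carbon double bond. Take the two starting materials in turn.

The azide is trimethylsilyl azide, `C[Si](C)(C)N=[N+]=[N-]`, labelled `C[Si](C)(C)[N:9]=[N+:5]=[N-:3]`. Its silicon carries three methyl groups and is bonded to N9. N9 is double-bonded to N5, the central nitrogen, which has the formal plus charge. N5 is double-bonded to N3, the end nitrogen, which has the formal minus charge and carries nothing else.

The partner is methacrylonitrile, `C=C(C)C#N`, labelled `C[C:6](C#N)=[CH2:7]`. C7 is a bare methylene end with two hydrogens. C6 carries a methyl group and a cyano group, so both substituents of the double bond sit on one carbon.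

The whole change is `C[Si](C)(C)[N:9]=[N+:5]=[N-:3].C[C:6](C#N)=[CH2:7]>>C[Si](C)(C)[N:9]1[N:5]=[N:3][CH2:7][C@@:6]1(C)C#N`. N9-C6 forms, joining the silylated nitrogen to the substituted carbon. N3-C7 forms, joining the end nitrogen to the methylene carbon. N9-N5 drops to a single bond, and C6-C7 drops to a single bond.

The product, `C[C@@]1(C#N)CN=NN1[Si](C)(C)C`, labelled `C[Si](C)(C)[N:9]1[N:5]=[N:3][CH2:7][C@@:6]1(C)C#N`, is a triazoline: a ring of three nitrogens and two carbons. The one double bond in the ring lies between N5 and N3, and the ring as drawn carries no formal charges. The trimethylsilyl group stays on N9, now a ring nitrogen. C6 is now a ring carbon with four different neighbours: N9, C7, the methyl group and the cyano group, and it is drawn with one defined configuration. The cyano group hangs outside the ring with its triple bond as drawn in the starting material. C7 is the ring's methylene, between C6 and N3. Every atom of the two starting molecules ends up in this one product.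

This reaction's class has a card, which rests on 47 reactions of our own computing; each is, as drawn, a 1,3-dipolar cycloaddition of an azide to an alkene, and has a path that joins its two ends; all of them are computed here along the path that bonds the substituted carbon of the alkene to the substituted nitrogen of the azide, and pair an azide with a 1,1-disubstituted alkene. The level is ωB97M-V/def2-TZVP//B3LYP-D3(BJ)/def2-SVP in the gas phase, the energies are electronic, and a barrier counts from the separated molecules. Eight of ten barriers of the card lie between 16.1 kcal/mol and 21.1 kcal/mol; the median is 18.1 kcal/mol. How far such an estimate carries, the members show: left out in turn and given the median of the others, they are missed by 2.1 kcal/mol on the mean; for 57% of them the estimate lies within two kcal/mol. This reaction's own estimate, made without it, is 18.1 kcal/mol. The barrier from the calculation itself is 20.8 kcal/mol. That lies inside the span of the card's middle eight tenths. The estimate came out 2.7 kcal/mol too low, a miss larger than the card's mean error of 2.1 kcal/mol. At the saddle point, N9-C6 measures 2.15 Å to 2.27 Å in eight of ten of the card's reactions, 2.20 Å by the card's estimate and 2.15 Å in the calculation; N3-C7 measures 1.99 Å to 2.12 Å in eight of ten of the card's reactions, 2.06 Å by the card's estimate and 1.97 Å in the calculation. The saddle point is central, judged by how far the bond changes have come.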